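Start with the groups that flank the bond joining the rings, in each of these three molecules, and leave the far ends of the drawings for later. The step, each time, is the passage of two joined aromatic rings through a common plane. The first is compound P, `Cc1o[n:2][c:3](-[c:4]2[c:5]([F:1])ccc[c:6]2Cl)[c:7]1NC(=O)OCc1c(F)cccc1Cl`, a five-membered ring with oxygen and nitrogen side by side, a methyl group on its far carbon, and a benzene ring hung on it at C3. The neural network potential OrbMol v2 yielded both geometries and energies. Next to the axis of compound P, C7 bears a nitrogen substituent, N2 is bare, C5 bears a fluorine and C6 bears a chlorine. That nitrogen belongs to a carbamate, whose benzyl end carries a second ring with its own fluorine and chlorine. At the saddle point C5 of compound P faces N2 and C6 faces C7. Where C5 of compound P passes N2, the nearest approach is F1···N2 at 2.44 Å.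

The second is compound Q, `CC(C)CN[c:11]1c2nccnc2n[c:9]([O:10]C)[c:15]1-[c:14]1[c:8]([Cl:12])ccc[c:13]1F`, a fused pair of six-membered rings with nitrogen in each, joined through C15 to a benzene ring at C14. Around C15-C14 of compound Q, C13 bears a fluorine, C8 bears a chlorine, C9 bears a methoxy group and C11 bears a nitrogen substituent. That nitrogen is a secondary amine with an isobutyl chain on it. In the flat form of compound Q C9 lines up with C8, and C11 with C13. At the transition state, where C9 of compound Q meets C8, O10···Cl12 is down to 2.70 Å.

The third is compound R, `CCn1cnc2c(-c3cc[c:21]([F:16])[c:23](-[c:18]4[cH:19]c5c(c[c:20]4OC)C(=O)N(C)C5)[cH:17]3)cnnc21`, where one benzene ring is joined through C23 to C18 of a second benzene ring, and that second ring is fused to a five-membered ring holding an amide with a methyl group on its nitrogen. The first ring also carries, away from the axis, a fused pair of a five-membered and a six-membered ring, with an ethyl group on a nitrogen of the five-membered one. Around C23-C18 of compound R, C20 bears a methoxy group, C19 bears a hydrogen, C21 bears a fluorine and C17 bears a hydrogen. Going through the plane brings C21 of compound R past C19 and C17 past C20. On the edge where C21 of compound R faces C19, the closest contact at the transition state is F16···H19 at 1.93 Å. The potential was fitted to ωB97M-V with def2-TZVPD.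

How do the three barriers rank? The angle between the two ring planes of compound P reads 2° at the saddle, against about 65° in the form it leaves and about 65° in the form it reaches. The twist of one ring against the other of compound Q goes from about 70° in the form it leaves to 9° at the saddle and to about 70° in the form it reaches. The twist about C23-C18 of compound R is about 55° in the form it leaves, 1° in the transition structure and about 55° in the form it reaches. Counting starts at the first minimum, with gas-phase electronic energy. The calculation finds a barrier of 14.1 kcal/mol for compound P. A single starting conformer stands behind each barrier. Beside it stand a 34.2 kcal/mol barrier for compound Q and a climb of 7.9 kcal/mol to the saddle point for compound R. The end of compound P lies at 0.7 kcal/mol against the start, which counts as level. Each molecule has one located saddle point here, and more may exist. End minus start of compound Q is 0.3 kcal/mol, too little to call one the lower. The molecules differ in more than the groups beside the axis. End minus start of compound R comes to 0.2 kcal/mol, and the two count as level. Ranked by rising barrier: compound R, compound P, compound Q.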